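Two bonds have to be made in `C[C:9](=[O:6])[CH:7]=[C:2]=[O:4].COC[C:3]#[CH:1]>>COC[c:3]1[o:6][c:9](C)[cH:7][c:2](=[O:4])[cH:1]1`: O6-C3 and C2-C1. As drawn, from left to right, this step is a [4+2] cycloaddition of an alpha-oxoketene with an alkyne to a 4H-pyran-4-one. The alpha-oxoketene `C[C:9](=[O:6])[CH:7]=[C:2]=[O:4]` supplies a chain of four reacting atoms, in the sequence O6, C9, C7 and C2. O6 is the ketone oxygen, doubly bonded to C9. C9 carries a methyl group and is joined by a single bond to C7, which carries one hydrogen. C7 is doubly bonded to C2, the central carbon of the ketene, and C2 is doubly bonded in turn to O4, the ketene oxygen. The alkyne `[CH:1]#[C:3]COC` supplies the other two reacting atoms, C3 and C1, joined by a triple bond. C1 is the terminal carbon and carries one hydrogen. C3 carries a methoxymethyl group, attached through its methylene carbon. The two ends of the chain meet the two alkyne carbons: O6 forms a new bond to C3, the carbon with the methoxymethyl group, and C2 forms a new bond to C1, the carbon with the hydrogen. As drawn, no bond breaks outright, and the remaining changes are changes of bond order. O6-C9 drops to a single bond, C9-C7 rises to a double bond, C7-C2 drops to a single bond, and C3-C1 drops to a double bond. C2-O4 is drawn as a double bond on both sides of the arrow. The product `COC[c:3]1[cH:1][c:2](=[O:4])[cH:7][c:9](C)[o:6]1` has a ring of six atoms, read round as O6, C3, C1, C2, C7 and C9. In that ring O6 stands between C3 and C9, so the methoxymethyl group and the methyl group stand on the two carbons flanking the ring oxygen. C2 carries O4 as a carbonyl group, and C1 and C7, the two ring carbons flanking C2, each carry one hydrogen. The ring contains the whole chain from the alpha-oxoketene and both alkyne carbons, while O4, the methyl group and the methoxymethyl group lie outside it. Counted from the complex of the two partners, the energies are electronic, at B3LYP-D3(BJ)/def2-SVP in the gas phase; how far a bond has come is measured by the share made of its change in Wiberg bond order from end to end of the path. 17.6 kcal/mol up to the saddle point, -59.8 kcal/mol from end to end of the path. The saddle point has O6-C3 at 2.26 Å (bond order 0.15) and C2-C1 at 2.03 Å (bond order 0.36). On the mean the two forming bonds have come 24% of their way at the saddle point; the 102 steps of its class computed alike show a median of 24%, eight of ten between 15% and 27%: this step lies inside that span. Cut in two at their median reaction energy, -58.8 kcal/mol, these steps part so: the more downhill half has its saddle points at a median of 21%, the other half at 26%: in this class the bonds have come less far at the saddle points of the more downhill steps; this step is of the more downhill half. Its class beside two others computed alike, in the order of their median reaction energies; each gives that median and the median of how far the bonds have come at the saddle points: this step's own class, 102 steps: -58.8 kcal/mol, 24%; 32 steps of the kind a Diels-Alder reaction of a 2-pyrone with an alkene: -13.6 kcal/mol, 40%; 528 steps of the kind a [1,5]-sigmatropic hydrogen shift: -3.2 kcal/mol, 49%. Of every 100 steps of this step's class 0 have the bond in O6-C3's place further along at the saddle point, 81 the one in C2-C1's place, and in 19 the two are level or no call can be made; in this step C2-C1 is the further along. In this step's class the bonds have come within 9 points of the class's median in eight of ten or more of the steps: so much to allow for on a next step of the class; less far the more downhill that next step is. At the more reliable ωB97M-V/def2-TZVP the median reaction energy for the Diels-Alder reaction of a 2-pyrone with an alkene would be about -21 kcal/mol in place of -13.6 kcal/mol.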